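Which groups sit on or next to the reacting atoms? The step as drawn, with its reacting atoms labelled, is `CC(=O)[C@H]1[C@H](N(C)C)[C@@H:7]2[C:9](=O)[O:5][C@H:1]1[CH:2]=[CH:6]2>>O=[C:9]=[O:5].CC(=O)[C@H]1[C@H](N(C)C)[CH:7]=[CH:6][CH:2]=[CH:1]1`.

The step drawn here, read from left to right, is a retro-Diels-Alder loss of carbon dioxide from the bicyclic adduct of a 2-pyrone and an alkene.

Where do the groups stand? C1 and C7 are the two bridgehead carbons of the reactant `CC(=O)[C@H]1[C@H](N(C)C)[C@H:7]2[CH:6]=[CH:2][C@@H:1]1[O:5][C:9]2=O`, and each of them bears one hydrogen. C1 is bonded to O5, to C2 and to the ring carbon that carries the acetyl group. C7 is bonded to C9, to C6 and to the ring carbon that carries the dimethylamino group. These two substituted carbons are bonded to each other. The acetyl group therefore stands next to C1, and the dimethylamino group stands next to C7.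

What links the two bridgeheads? Three bridges of two atoms each run between them. One is the pair of substituted carbons. One is C2 and C6, which share the drawn double bond and bear one hydrogen each. The third is the ester bridge of C9 and O5, in which C9 also carries a carbonyl oxygen.

Which bonds break? Two bonds break, C7-C9 and C1-O5, and they cut the ester bridge from the bridgeheads at its two ends. No new pair of atoms becomes bonded in this step.

What happens to the bonds that stay? On the leaving fragment, O5-C9 rises to a double bond, and C9 ends up doubly bonded to both oxygens, in carbon dioxide `O=C=O`. In the ring, C7-C6 rises to a double bond, C2-C1 rises to a double bond, and C6-C2 drops to a single bond.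

What is left behind? The other product is the cyclohexadiene `CC(=O)[C@@H]1[CH:1]=[CH:2][CH:6]=[CH:7][C@H]1N(C)C`. Its ring holds six carbon atoms. C7 and C1 each keep their hydrogen and now stand at the two ends of the diene, with the dimethylamino carbon bonded to C7 and the acetyl carbon bonded to C1.

At B3LYP-D3(BJ)/def2-SVP in the gas phase: electronic energies, counted from the minimum at the reactant end of the path; a bond's progress is the share made of its change in Wiberg bond order between the path's two ends.

31.7 kcal/mol up to the saddle point, -8.8 kcal/mol from end to end of the path.

The saddle point has C7-C9 at 1.78 Å (bond order 0.61) and C1-O5 at 2.19 Å (bond order 0.27).

There the two breaking bonds have come 53% of their way on the mean; in its class, 246 steps computed alike, the median is 54% and eight of ten lie between 53% and 55%: this step lies at the lower edge of that span, within a point of its end.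

These steps split at their median reaction energy, -9.5 kcal/mol: the more downhill half has its saddle points at a median of 54%, the other half at 54%: within a point of each other: in this class the two halves do not part; this step is of the less downhill half.

The 167 classes computed alike, cut in three by their median reaction energies: in the most downhill third (-107.9 kcal/mol to -35.0 kcal/mol) the classes' saddle points lie at a median of 26%, in the middle third at 39%, in the third at the uphill end (-7.8 kcal/mol to +38.4 kcal/mol) at 51%; this step's class, at -9.5 kcal/mol, is of the middle third; for related steps textbooks know this direction, the more downhill the earlier the saddle point, as the Hammond postulate.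

In 0 of every 100 steps of this step's class the bond that stands in C7-C9's place is further along at the saddle point than the one in C1-O5's, in 100 the other way round; in 0 the two are level or no call can be made; in this step C1-O5 is the further along.

Within one point of the median of this step's class: there lie eight of ten or more of its steps, and so much a next step of the class has to allow for. B3LYP-D3(BJ)/def2-SVP puts this step's barrier too low: on the same geometries ωB97M-V/def2-TZVP gives 39.0 kcal/mol.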